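`C[C:1](C)([C:5]#[CH:4])[O:3][S@:7](=O)C1CCC1`

A: The bond to make is C4-S7 and the bond to break is C1-O3, as drawn in `C[C:1](C)([C:5]#[CH:4])[O:3][S@:7](=O)C1CCC1>>C[C:1](C)=[C:5]=[CH:4][S:7](=O)(C1CCC1)=[O:3]`.

B: Take me through the left side. What is attached to what?

A: C1 carries two methyl groups, O3 and the alkyne carbon C5. C4 is the terminal alkyne carbon and bears one hydrogen. O3 links C1 to the sulfur S7, which also holds the other oxygen and the cyclobutane ring.

B: And the right side?

A: The sulfur now carries C4, both oxygens and the ring. C1, C5 and C4 form an allene chain. C4-C5 drops to a double bond, C5-C1 rises to a double bond, and O3-S7 rises to a double bond as well.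

B: What is the class of this step?

A: As drawn, from left to right, this step is a [2,3] rearrangement of a propargyl sulfinate to an allenyl sulfone.

B: Where does the geometry come from?

A: The saddle point and the minima on both sides were optimised at B3LYP-D3(BJ)/def2-SVP. At the saddle point, the reacting atoms C1, C5, C4, S7 and O3 form a ring of five atoms.

B: Then the open questions are these. How high is the barrier, and how far does the number differ from level to level? What happens to the reaction energy?

A: Unless the sentence names something else, read every energy as electronic energy at B3LYP-D3(BJ)/def2-SVP in the gas phase and every barrier as measured from the reactant at its lowest located minimum. On that footing, the step has a barrier of 30.2 kcal/mol in electronic energy above the reactant at its lowest located minimum at B3LYP-D3(BJ)/def2-SVP in the gas phase.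

B: And the single points on those geometries?

A: The calculation yields a barrier of 32.7 kcal/mol in electronic energy above the reactant at its lowest located minimum at M06-2X/def2-TZVP//B3LYP-D3(BJ)/def2-SVP in the gas phase. The remaining single point comes out as a barrier of 35.7 kcal/mol in electronic energy above the reactant at its lowest located minimum at ωB97X-D/def2-SVP//B3LYP-D3(BJ)/def2-SVP in the gas phase.

B: Now compare the two ends of the path, the reactant and the product.

A: The geometry's own level has a reaction energy of -2.3 kcal/mol in electronic energy between the reactant and the product, each at its lowest located minimum at B3LYP-D3(BJ)/def2-SVP in the gas phase. Next stands a reaction energy of -11.8 kcal/mol in electronic energy between the reactant and the product, each at its lowest located minimum at M06-2X/def2-TZVP//B3LYP-D3(BJ)/def2-SVP in the gas phase. The third entry is a reaction energy of -3.7 kcal/mol in electronic energy between the reactant and the product, each at its lowest located minimum at ωB97X-D/def2-SVP//B3LYP-D3(BJ)/def2-SVP in the gas phase.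

B: Back to the barrier. How far does each single point lie from the geometry's own level?

A: With B3LYP-D3(BJ)/def2-SVP as the reference, M06-2X/def2-TZVP//B3LYP-D3(BJ)/def2-SVP gives a barrier, counted from the reactant at its lowest located minimum, that is 2.5 kcal/mol higher, in electronic energy in the gas phase.

B: And the other one?

A: With B3LYP-D3(BJ)/def2-SVP as the reference, ωB97X-D/def2-SVP//B3LYP-D3(BJ)/def2-SVP gives a barrier, counted from the reactant at its lowest located minimum, that is 5.5 kcal/mol higher, in electronic energy in the gas phase.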